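Notes to self on a nitroso cycloaddition, forecast against calculation. On seeing the structures, the forecaster thought of a ring closure in which a four-carbon diene adds across a nitrogen-oxygen double bond. The whole step is `[CH2:3]=[CH:9][CH:7]=[CH2:8].C[N:2]=[O:5]>>C[N:2]1[CH2:3][CH:9]=[CH:7][CH2:8][O:5]1`. As drawn, C3-N2 forms and C8-O5 forms. C9-C7 rises to a double bond, while C3-C9, C7-C8 and N2-O5 drop to single bonds, and a six-membered ring with one nitrogen and one oxygen comes out. For naming: partner A is `[CH2:3]=[CH:9][CH:7]=[CH2:8]`, which bears C3, C7, C8 and C9, and partner B is `C[N:2]=[O:5]`, which bears N2 and O5.

Now the reasoning toward the guesses. The forecaster reasoned that the nitroso group has a low-lying empty orbital and should take up a diene readily. It reasoned that the diene carries no substituents that would get in the way. The barrier was therefore expected to be low for a step of this type. On the two new bonds, the forecaster argued that nitrogen carries the larger orbital coefficient for the main interaction, and that a bond from carbon to nitrogen should be easier to start than one from carbon to oxygen. The nitrogen end was expected to be closer to its carbon than the oxygen end to its own. Finally, the forecaster thought that a heat-releasing reaction with a low barrier should pass its saddle point while the pieces still look like the starting molecules. The diene would be only slightly deformed there, and the nitrogen-oxygen bond would have stretched only slightly.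

On to the geometry of the optimised saddle point, where the reacting atoms form a ring of six atoms in the endo arrangement. At the nitrogen end the structure has a C3-N2 distance of 1.94 Å at the transition state. For this contact, the forecast of 2.08 Å for C3-N2 is 0.14 Å longer than the calculated value and counts as a hit. For reference, the finished ring shows a C3-N2 distance of 1.46 Å at the product end of the path. At the oxygen end the calculation finds a C8-O5 distance of 2.60 Å at the transition state. The forecast of 2.32 Å for C8-O5 is 0.28 Å shorter than the calculated value. In the finished ring this contact ends at a C8-O5 distance of 1.42 Å at the product end of the path.

Next question: how high is the climb? A convention to fix beforehand: what follows is electronic energy at ωB97M-V/def2-TZVP on geometries from B3LYP-D3(BJ)/def2-SVP in the gas phase wherever nothing else is named, with each barrier counted from the separated molecules. The geometry level by itself yields a 4.5 kcal/mol barrier in electronic energy above the separated molecules at B3LYP-D3(BJ)/def2-SVP in the gas phase. That number splits into parts worth keeping in these notes. Bending the molecules into saddle-point shape costs something on both sides, and the electronic distortion energy of partner A at B3LYP-D3(BJ)/def2-SVP in the gas phase, 11.8 kcal/mol, is larger than that of partner B, 2.0 kcal/mol. Set against that stands an electronic interaction energy of -9.2 kcal/mol between the two distorted partners at the transition state at B3LYP-D3(BJ)/def2-SVP in the gas phase. On the frontier orbitals, the gap from the HOMO of partner B to the LUMO of partner A at B3LYP-D3(BJ)/def2-SVP, 5.2 eV, is larger than the gap from the HOMO of partner A to the LUMO of partner B at B3LYP-D3(BJ)/def2-SVP, 4.2 eV. The number to remember, though, is a 13.8 kcal/mol barrier in electronic energy above the separated molecules at ωB97M-V/def2-TZVP//B3LYP-D3(BJ)/def2-SVP in the gas phase. On the height, the blind forecast of 13.0 kcal/mol for the barrier in electronic energy above the separated molecules at ωB97M-V/def2-TZVP//B3LYP-D3(BJ)/def2-SVP in the gas phase lies 0.8 kcal/mol under the calculated value and counts as a hit. Across the whole step the ring closure comes with a reaction energy in electronic energy between the separate, relaxed molecules of the two sides at ωB97M-V/def2-TZVP//B3LYP-D3(BJ)/def2-SVP in the gas phase that comes to -35.2 kcal/mol.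

Last question: how far along the way does the saddle point sit? Definitions for this part: the charges are IAO charges and the bond orders are of Wiberg's kind, in the IAO basis, at B3LYP-D3(BJ)/def2-SVP. Bond by bond, C3-N2 stands at 44% of its change in bond order at the transition state, and C8-O5 stands at 14% of its change in bond order. Pooling them, on average the two forming bonds stand at 29% of their change in bond order. The nitroso bond itself shows an N2-O5 bond order of 1.61. As for the course of the path, the path runs in two stages through a single transition state, with no minimum between them. Regarding the position of the saddle point, the blind forecast that the transition state would be early holds: this is an early transition state.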